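In `COC(=O)[C:8](C#N)=[N+:1]=[N-:6].CO[C:5]#[CH:3]>>COC(=O)[C@:8]1(C#N)[N:1]=[N:6][CH:3]=[C:5]1OC` two bonds have to be made, C8-C5 and N6-C3. No bond has to be broken outright: C8-N1 drops to a single bond, and C5-C3 drops to a double bond. The step drawn here, read from left to right, is a 1,3-dipolar cycloaddition of a diazo compound to an alkyne.

In the diazo compound, C8 is the diazo carbon. It bears a methyl ester group and a cyano group, carries no hydrogen, and is joined to N1 by a double bond. N1 is the central nitrogen of the diazo unit and has the formal positive charge; N6 is the terminal nitrogen and has the formal negative charge. The link between N1 and N6 is drawn as a double bond on both sides of the arrow. The alkyne partner is methoxyacetylene, with C5 and C3 as its two alkyne carbons: C5 bears the methoxy group through its oxygen, and C3 bears a hydrogen. The two ends of the alkyne therefore differ, and the drawn reaction pairs them with the two ends of the diazo unit in one definite way: the diazo carbon C8 is joined to the methoxy-bearing C5, and the terminal nitrogen N6 to the hydrogen-bearing C3. The new ring in the product has five members, C8, N1, N6, C3 and C5, and the product carries no formal charges. C8 is now a tetrahedral ring carbon with the ester and cyano groups on it, drawn with one configuration, and the ring double bond between C3 and C5 has the hydrogen on C3 and the methoxy group on C5.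

Both barriers are electronic energies in the gas phase, counted from the separated molecules, on geometries from B3LYP-D3(BJ)/def2-SVP. From M06-2X/def2-TZVP to ωB97M-V/def2-TZVP this step's barrier goes from 23.1 kcal/mol to 20.6 kcal/mol: by -2.5 kcal/mol. The class's own record, 226 steps computed alike: a median move of -1.9 kcal/mol, eight of ten from -2.4 kcal/mol to -1.4 kcal/mol: this step lies under the lower end of that span. For a next step of this class computed alike: add the class's median to the barrier at M06-2X/def2-TZVP and allow for 0.5 kcal/mol: so near the sum came to the barrier at ωB97M-V/def2-TZVP in eight of ten or more of these steps. For this step the sum did not come within the allowance: 21.2 kcal/mol, 0.6 kcal/mol from its barrier at ωB97M-V/def2-TZVP.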